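`O=[C:8]=[CH:1]F.COc1ccccc1[CH:6]=[O:4]>>COc1ccccc1[C@H:6]1[C@H:1](F)[C:8](=O)[O:4]1`

`O=[C:8]=[CH:1]Cl.COc1ccccc1[CH:6]=[O:4]>>COc1ccccc1[C@@H:6]1[C@@H:1](Cl)[C:8](=O)[O:4]1`

As drawn, from left to right, either reaction is a [2+2] cycloaddition of a ketene with a carbonyl compound to a beta-lactone.

The fluoro member and the chloro member share one partner, an aromatic aldehyde whose benzene ring carries the aldehyde group and, on the neighbouring ring carbon, a methoxy group; its carbonyl carbon is C6 and its carbonyl oxygen is O4. The other partner in each is a ketene, in which C8 is double-bonded to its oxygen and to C1, and C1 holds one hydrogen. In both reactions two bonds form: C1-C6 joins the substituted end of the ketene to the aldehyde carbon, and C8-O4 joins the central ketene carbon to the aldehyde oxygen. No bond is drawn as breaking outright: C1-C8 drops to a single bond, and C6-O4 drops to a single bond. The one group that is changed is the halogen on C1: a fluorine atom in the fluoro member, a chlorine atom in the chloro member. It sits directly on a reacting atom, one that gains a bond to C6. Each product is a beta-lactone, a four-membered ring of O4, C6, C1 and C8. In that ring C8 keeps its carbonyl oxygen, C6 holds the aryl ring and a hydrogen, and C1 holds the halogen and a hydrogen.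

Two barriers that lie 1.0 kcal/mol or less apart count as too close to call; both kinds of energy are computed on one set of geometries, optimised at B3LYP-D3(BJ)/def2-SVP, with the harmonic frequencies from there; the numbers compared are barriers at B3LYP-D3(BJ)/def2-SVP in the gas phase; the zero of both barriers is the separated molecules; a free energy here means 298.15 K and an ideal gas at 1 atm for every molecule; two freely moving molecules have become one body at the saddle point, which trades translation and rotation for vibration, and the free energy counts this trade where the electronic energy does not. The fluoro member comes to a barrier of 2.9 kcal/mol in electronic energy, the chloro member to one of 6.5 kcal/mol; between the two lies a gap of 3.6 kcal/mol, the fluoro member being the lower. In free energy the barrier is 16.2 kcal/mol for the fluoro member and 20.6 kcal/mol for the chloro member: the fluoro member has the lower barrier, by 4.4 kcal/mol. Between electronic energy and free energy the two barriers move by +13.3 kcal/mol (the fluoro member) and +14.1 kcal/mol (the chloro member): the gap (the chloro member's barrier less the fluoro member's) goes from +3.6 kcal/mol to +4.4 kcal/mol and so moves by 0.8 kcal/mol. Over 461 counted pairs, made of 357 reactions of this class, a gap moves by 0.3 kcal/mol in the median where a barrier moves by 14.1 kcal/mol (sizes alone), and by 0.8 kcal/mol or less in eight pairs of ten; where the gap is called in electronic energy, in 338 pairs, the order holds in free energy in 325, turns in none and is too close to call in 13; the count takes in this pair too. Turning to a further pair of the class, the gap in free energy is usually found within 0.8 kcal/mol of the gap in electronic energy; against a gap's 0.3 kcal/mol, a barrier's own median move is 14.1 kcal/mol: twice as much or more; the 0.8 kcal/mol comes from the spread of the gaps' moves and says nothing of the error of the harmonic treatment. Worked on this pair: a move of 0.8 kcal/mol, within the allowance of 0.8 kcal/mol; the fluoro member has the lower barrier in electronic energy and in free energy alike: the order holds.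

How often such an estimate holds was counted on some computed cases of the class; for further cases it may hold less often.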